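What happens in this step, and how far apart do its two computed barriers lie?

Look first at which groups sit on the reacting atoms in `COc1cccc([C:9]#[N+:7][CH-:2]/[CH:5]=[CH:4]\[CH3:6])c1>>COc1cccc(/[CH:9]=[N:7]/[CH:2]=[CH:5]\[CH:4]=[CH2:6])c1`. C9 bears an aryl ring with a methoxy group meta to it, carries no hydrogen, and is joined by a triple bond to N7, which has a formal plus charge. C2 stands between N7 and C5; it bears one hydrogen and a formal minus charge. C5 and C4 share a double bond, and C6 is a methyl carbon on C4, with H6 among its three hydrogens.

As drawn, from left to right, this step is a [1,6] shift of hydrogen from a methyl group, cis to the dipole on the far carbon of the vinyl group, to the nitrile carbon of a C-vinyl nitrile ylide, giving a 2-azatriene.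

The H6-C6 bond breaks and the H6-C9 bond forms. In the same step, C6-C4 rises to a double bond, C5-C2 rises to a double bond, and C4-C5 drops to a single bond. In the product, C9 bears the former H6 and the aryl ring and is doubly bonded to N7, C6 is a methylene end, and neither N7 nor C2 has a formal charge.

The geometries come from B3LYP-D3(BJ)/def2-SVP; the barriers, electronic energies in the gas phase, count from the reactant at its lowest located minimum. 11.5 kcal/mol at B3LYP-D3(BJ)/def2-SVP, 14.2 kcal/mol at ωB97M-V/def2-TZVP: this step's barrier moves by +2.7 kcal/mol between the two. In its class 166 steps are computed alike, median move +2.8 kcal/mol; between +2.0 kcal/mol and +3.6 kcal/mol fall eight of ten moves: this step lies inside that span. What carries over to a next step computed alike is the barrier at B3LYP-D3(BJ)/def2-SVP plus the class's median, with an allowance of 0.8 kcal/mol, as an estimate of the barrier at ωB97M-V/def2-TZVP: among the steps counted the allowance covered eight of ten or more. The bare distance between this step's two barriers is 2.7 kcal/mol; the class's median added gives a sum of 14.3 kcal/mol, 0.1 kcal/mol away: within the allowance. The 166 steps counted include this step.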